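`Clc1cccc([C:9]#[N+:2][N-:7][C:10]2=[C:4]([CH3:6])CCC2)c1`

H6-C6 has to be broken and H6-C9 has to be made in the reaction drawn as `Clc1cccc([C:9]#[N+:2][N-:7][C:10]2=[C:4]([CH3:6])CCC2)c1>>Clc1cccc(/[CH:9]=[N:2]/[N:7]=[C:10]2/CCC[C:4]2=[CH2:6])c1`. C6 is the methyl carbon on C4, C4 and C10 are neighbours in a five-membered ring, and C10 carries the chain N7, N2, C9, which ends in the chlorophenyl ring on C9. Around these two bonds the drawing changes as well: C6-C4 rises to a double bond, C10-N7 rises to a double bond, and C4-C10 drops to a single bond, while N2-C9 is drawn triple on the left and double on the right. As drawn, from left to right, this step is a [1,6] shift of hydrogen from a methyl group, cis to the dipole on the far carbon of the vinyl group, to the nitrile carbon of an N-vinyl nitrile imine, giving an azine. This shift is one of two rival steps of this nitrile imine, and this calculation does not show it to beat the other, ring closure to a 4H-pyrazole.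

The saddle point and the minima on both sides were optimised at B3LYP-D3(BJ)/def2-SVP in the gas phase; every other level below is a single point on those structures. Three questions stay open. How high is the saddle point above the reactant? How much energy separates reactant and product? How far do these two numbers differ from level to level?

The setting, unless another is named: electronic energy, B3LYP-D3(BJ)/def2-SVP, the gas phase, with a barrier measured from the reactant at its lowest located minimum. For the shift as drawn, the calculation finds a barrier that comes to 25.3 kcal/mol in electronic energy above the reactant at its lowest located minimum at B3LYP-D3(BJ)/def2-SVP in the gas phase. Between the two ends of the step it finds a reaction energy of -21.5 kcal/mol in electronic energy between the reactant and the product, each at its lowest located minimum at B3LYP-D3(BJ)/def2-SVP in the gas phase. These two values are the reference for what comes next.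

Two levels share one functional and differ in basis set. The first comes with a barrier that comes to 28.0 kcal/mol in electronic energy above the reactant at its lowest located minimum at B3LYP/def2-SVP//B3LYP-D3(BJ)/def2-SVP in the gas phase and a reaction energy of -19.7 kcal/mol in electronic energy between the reactant and the product, each at its lowest located minimum at B3LYP/def2-SVP//B3LYP-D3(BJ)/def2-SVP in the gas phase. With B3LYP-D3(BJ)/def2-SVP as the reference, B3LYP/def2-SVP//B3LYP-D3(BJ)/def2-SVP gives a barrier, counted from the reactant at its lowest located minimum, that is 2.7 kcal/mol higher, in electronic energy in the gas phase. The second comes with a barrier that comes to 26.8 kcal/mol in electronic energy above the reactant at its lowest located minimum at B3LYP/6-31G(d)//B3LYP-D3(BJ)/def2-SVP in the gas phase and a reaction energy of -22.2 kcal/mol in electronic energy between the reactant and the product, each at its lowest located minimum at B3LYP/6-31G(d)//B3LYP-D3(BJ)/def2-SVP in the gas phase. With B3LYP-D3(BJ)/def2-SVP as the reference, B3LYP/6-31G(d)//B3LYP-D3(BJ)/def2-SVP gives a barrier, counted from the reactant at its lowest located minimum, that is 1.5 kcal/mol higher, in electronic energy in the gas phase.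

Three levels with other functionals remain, each with the same basis set. For the first of them, the step carries a barrier that comes to 24.9 kcal/mol in electronic energy above the reactant at its lowest located minimum at PBE0-D3(BJ)/def2-TZVP//B3LYP-D3(BJ)/def2-SVP in the gas phase and a reaction energy of -21.3 kcal/mol in electronic energy between the reactant and the product, each at its lowest located minimum at PBE0-D3(BJ)/def2-TZVP//B3LYP-D3(BJ)/def2-SVP in the gas phase. With B3LYP-D3(BJ)/def2-SVP as the reference, PBE0-D3(BJ)/def2-TZVP//B3LYP-D3(BJ)/def2-SVP moves the barrier, counted from the reactant at its lowest located minimum, by no more than 0.4 kcal/mol, in electronic energy in the gas phase: the two values count as about the same. For the second, the step carries a barrier that comes to 26.1 kcal/mol in electronic energy above the reactant at its lowest located minimum at ωB97X-D/def2-TZVP//B3LYP-D3(BJ)/def2-SVP in the gas phase and a reaction energy of -25.8 kcal/mol in electronic energy between the reactant and the product, each at its lowest located minimum at ωB97X-D/def2-TZVP//B3LYP-D3(BJ)/def2-SVP in the gas phase. With B3LYP-D3(BJ)/def2-SVP as the reference, ωB97X-D/def2-TZVP//B3LYP-D3(BJ)/def2-SVP moves the barrier, counted from the reactant at its lowest located minimum, by no more than 0.8 kcal/mol, in electronic energy in the gas phase: the two values count as about the same. The third closes the series with a barrier that comes to 25.7 kcal/mol in electronic energy above the reactant at its lowest located minimum at ωB97M-V/def2-TZVP//B3LYP-D3(BJ)/def2-SVP in the gas phase and a reaction energy of -29.0 kcal/mol in electronic energy between the reactant and the product, each at its lowest located minimum at ωB97M-V/def2-TZVP//B3LYP-D3(BJ)/def2-SVP in the gas phase. With B3LYP-D3(BJ)/def2-SVP as the reference, ωB97M-V/def2-TZVP//B3LYP-D3(BJ)/def2-SVP moves the barrier, counted from the reactant at its lowest located minimum, by no more than 0.4 kcal/mol, in electronic energy in the gas phase: the two values count as about the same.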